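`COC(OC)[C@H:3]([CH:8]=[CH2:2])[N+:5](C)(C)[O-:9]>>COC(OC)/[CH:3]=[CH:8]\[CH2:2][O:9][N:5](C)C`

`CCOC(=O)[C@H:3]([CH:8]=[CH2:2])[N+:5](C)(C)[O-:9]>>CCOC(=O)/[CH:3]=[CH:8]\[CH2:2][O:9][N:5](C)C`

The two reactions drawn here belong to one class: read from left to right, each is a [2,3]-Meisenheimer rearrangement of an allylic amine oxide.

One group separates the two structures: the substituent on C3 is a dimethoxymethyl group in the dimethoxymethyl member and an ethoxycarbonyl group in the ethoxycarbonyl member. The first of these is a carbon bearing one hydrogen and two methoxy groups; the second is a carbonyl carbon bearing an ethoxy group. The rest of the two reactants is identical. Each reactant is a tertiary amine oxide: N5 carries a positive formal charge, two methyl groups, the negatively charged oxygen O9 and the carbon C3. C3 is a stereocentre bearing one hydrogen, the varied group, N5 and a vinyl unit made up of C8 and the terminal methylene carbon C2. The same bonds change in both reactions: C2-O9 forms, C3-N5 breaks, C2-C8 drops to a single bond and C8-C3 rises to a double bond. The varied group stands directly on C3, an atom that loses its bond to nitrogen. Each product is an uncharged hydroxylamine ether, in which O9 links N5, still bearing its two methyl groups, to C2. The double bond C8-C3 is drawn cis, with C2 and the varied group on one side.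

Which barrier is the lower is said only for gaps over 1.0 kcal/mol; all barriers here come from one level, B3LYP-D3(BJ)/def2-SVP, in the gas phase; both kinds of energy rest on the geometries computed at B3LYP-D3(BJ)/def2-SVP, and the harmonic frequencies are computed there too; a barrier means, for both members, the height above the reactant at its lowest located minimum; the zero-point-corrected energy is the electronic energy plus the zero-point energy of the harmonic vibrations.

The dimethoxymethyl member comes to a barrier of 15.8 kcal/mol in electronic energy, the ethoxycarbonyl member to one of 6.7 kcal/mol: the ethoxycarbonyl member has the lower barrier, by 9.1 kcal/mol.

In the zero-point-corrected energy the calculation gives 14.4 kcal/mol for the dimethoxymethyl member and 5.9 kcal/mol for the ethoxycarbonyl member: the ethoxycarbonyl member has the lower barrier, by 8.5 kcal/mol.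

The dimethoxymethyl member's barrier moves by -1.4 kcal/mol from electronic energy to the zero-point-corrected energy, the ethoxycarbonyl member's by -0.8 kcal/mol; the gap between the two, counted as the ethoxycarbonyl member's barrier less the dimethoxymethyl member's, changes from -9.1 kcal/mol to -8.5 kcal/mol, by 0.6 kcal/mol.

Over 128 counted pairs, made of 81 reactions of this class, barriers move by 1.6 kcal/mol in the median, gaps by 0.1 kcal/mol, each taken without its sign; in eight of ten pairs the gap moves by 0.3 kcal/mol at most; where the gap is called in electronic energy, in 64 pairs, the order holds in the zero-point-corrected energy in 62, turns in none and is too close to call in 2; this pair is among those counted.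

As for a further pair of this class, take the gap in electronic energy as the estimate of the gap in the zero-point-corrected energy, usually to within 0.3 kcal/mol; a single barrier is another matter: its median move, 1.6 kcal/mol, is at least twice the gap's, 0.1 kcal/mol; none of these numbers says how accurate the harmonic treatment is.

The gap of this pair moves by 0.6 kcal/mol, which lies beyond the 0.3 kcal/mol that covers eight cases of ten; the order of the two holds, with the ethoxycarbonyl member the lower in electronic energy as in the zero-point-corrected energy.

How often such an estimate holds was counted on some computed cases of the class; for further cases it may hold less often.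

Outside that comparison, on the same geometries, the more reliable ωB97M-V/def2-TZVP gives electronic barriers of 26.9 kcal/mol for the dimethoxymethyl member and 15.0 kcal/mol for the ethoxycarbonyl member.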